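Start with what is drawn on boron. In `[N:7]#[C:5][CH2:2][B:6](C1CC1)C1CC1` the atom B6 carries two cyclopropyl groups and a cyanomethyl group, and in `N#CCB(c1c(F)c(F)c(F)c(F)c1F)c1c(F)c(F)c(F)c(F)c1F` the same atom carries two pentafluorophenyl groups and the same cyanomethyl group. The cyclopropyl case as a labelled reaction is `C1CC1[B:6](C1CC1)[CH2:2][C:5]#[N:7]>>C1CC1[B:6](C1CC1)[N:7]=[C:5]=[CH2:2]`, and the pentafluorophenyl case makes the same move. Boron walks from carbon to nitrogen: B6-N7 forms and B6-C2 breaks in the same step. The drawing also shows a single C2-C5 link and a triple C5-N7 link in the starting material, with two double bonds in their place in the product. The one change in the pair therefore sits directly on B6, an atom that gains one bond and loses another.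

The forecaster reasoned that the empty p orbital on boron would take up the nitrogen lone pair while the bond to C2 loosened. It reasoned that the barrier should depend mainly on how acidic the boron centre was. The forecaster expected the cyclopropyl groups to donate into that orbital from their bent ring bonds and make boron a weaker acceptor. The forecaster expected the pentafluorophenyl rings to pull electron density away from boron and grip the nitrile lone pair harder. It thought the bond to C2 should then break more readily. The forecaster expected the pentafluorophenyl member to have the lower barrier, and it guessed a size for the gap.

The level here is ωB97M-V/def2-TZVP//B3LYP-D3(BJ)/def2-SVP in the gas phase and the kind of energy electronic energy, save where another is named; a barrier is measured from the reactant at its lowest located minimum. The blind forecast that the pentafluorophenyl member would have the lower barrier holds: the barrier in electronic energy above the reactant at its lowest located minimum at ωB97M-V/def2-TZVP//B3LYP-D3(BJ)/def2-SVP in the gas phase for the pentafluorophenyl member, 25.6 kcal/mol, is lower than that for the cyclopropyl member, 31.0 kcal/mol. On the size of the gap, the blind forecast of 5.0 kcal/mol for the gap by which the pentafluorophenyl member would lie below the other, both barriers taken in electronic energy above the reactant at its lowest located minimum at ωB97M-V/def2-TZVP//B3LYP-D3(BJ)/def2-SVP in the gas phase, came out 0.4 kcal/mol too small, which counts as a hit. Going from one set of groups on B6 to the other, the barrier in electronic energy above the reactant at its lowest located minimum at ωB97M-V/def2-TZVP//B3LYP-D3(BJ)/def2-SVP in the gas phase of the pentafluorophenyl member lies 5.4 kcal/mol below that of the cyclopropyl member.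

The transition states come next. The bonds to ask about are B6-N7, the new bond, and then B6-C2, the one that is lost. By bond order is meant the Wiberg bond order in the IAO basis, at B3LYP-D3(BJ)/def2-SVP. Setting the two saddle points side by side, the two members are about the same in the mean share of their change in bond order that the two forming and breaking bonds have made, the share of its change in bond order that B6-N7 has made, the share of its change in bond order that B6-C2 has made and the synchronicity, all at the transition state. As for their place along the path, the transition state is central in both members.

The step ends at `C=C=NB(C1CC1)C1CC1` and `C=C=NB(c1c(F)c(F)c(F)c(F)c1F)c1c(F)c(F)c(F)c(F)c1F`, with boron now on nitrogen. For these end points, the reaction energy in electronic energy between the reactant and the product, each at its lowest located minimum at ωB97M-V/def2-TZVP//B3LYP-D3(BJ)/def2-SVP in the gas phase for the cyclopropyl member, 2.2 kcal/mol, is higher than that for the pentafluorophenyl member, -1.4 kcal/mol. For a second reading of the two barriers, the barrier in electronic energy above the reactant at its lowest located minimum at B3LYP-D3(BJ)/def2-SVP in the gas phase for the cyclopropyl member, 31.2 kcal/mol, is higher than that for the pentafluorophenyl member, 26.3 kcal/mol.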